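Question: which bonds change, how high is the barrier, and where does the transition state lie when `C[N:6](C)C.[CH3:7][F:2]>>C[N+:6](C)(C)[CH3:7].[F-:2]` runs from left to right?

On the left, N6 carries three methyl groups and no hydrogen, and it is neutral. C7 is the carbon of a methyl group: it carries three hydrogens, and its fourth substituent is F2. On the right, N6 carries four carbon substituents and a formal positive charge, and F2 stands alone as a fluoride anion. C7 ends up bonded to N6 and its three hydrogens. One bond therefore forms and one breaks: N6-C7 forms and C7-F2 breaks. As drawn, from left to right, this step is a Menshutkin reaction (an amine with an alkyl halide).

The forecaster pictured one transition state in which bond making and bond breaking overlap. The forecaster judged fluoride a very poor leaving group. A carbon-fluorine bond would be short and strong, and fluoride would depart reluctantly. The forecaster reasoned that nitrogen would approach easily by comparison. With such a leaving group the transition state should be late, with the nitrogen-carbon bond already well formed and the carbon-fluorine bond stretched past its midpoint. The forecaster expected the forming bond to lead slightly, and it thought the rupture would complete afterward. The forecaster concluded that the leaving group would push the barrier up.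

Now to the calculation. Energies are given in electronic energy at B3LYP-D3(BJ)/ma-def2-SVP (with p functions on hydrogen) in a conductor-like polarizable continuum model of acetonitrile, unless something else is named, and a barrier is counted from the complex of the two partners; the geometries were optimised in that medium too. By bond order is meant the Wiberg bond order in the IAO basis, by charge the IAO charge.

Follow N6, C7 and F2 along the path. 26% into the stretch of the path in which the bonds change, the electronic energy at B3LYP-D3(BJ)/ma-def2-SVP (with p functions on hydrogen) in a conductor-like polarizable continuum model of acetonitrile stands at 11.5 kcal/mol above the complex of the two partners; N6-C7 is 2.24 Å long (bond order 0.19), C7-F2 is 1.62 Å long (0.64).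

Where does the transition state lie? The transition state comes at 46% of the stretch of the path in which the bonds change.

Next stand N6-C7 and C7-F2 once more. 48% into the stretch of the path in which the bonds change, the electronic energy at B3LYP-D3(BJ)/ma-def2-SVP (with p functions on hydrogen) in a conductor-like polarizable continuum model of acetonitrile stands at 15.9 kcal/mol above the complex of the two partners; N6-C7 is 2.04 Å long (bond order 0.43), C7-F2 is 1.83 Å long (0.41).

At 48% of that stretch the path is not yet at its end: the energy there lies 29.8 kcal/mol above the minimum at the product end of the path. The computed step has a reaction energy of -13.9 kcal/mol in electronic energy between the minima at the two ends of the path at B3LYP-D3(BJ)/ma-def2-SVP (with p functions on hydrogen) in a conductor-like polarizable continuum model of acetonitrile.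

How high is the climb? The calculation finds a barrier of 21.3 kcal/mol in electronic energy above the complex of the two partners at ωB97M-V/def2-TZVP//B3LYP-D3(BJ)/ma-def2-SVP (with p functions on hydrogen) in a conductor-like polarizable continuum model of acetonitrile. Beside it stands a barrier of 15.9 kcal/mol in electronic energy above the complex of the two partners at B3LYP-D3(BJ)/ma-def2-SVP (with p functions on hydrogen) in a conductor-like polarizable continuum model of acetonitrile. The blind forecast of 32.0 kcal/mol for the barrier in electronic energy above the complex of the two partners at B3LYP-D3(BJ)/ma-def2-SVP (with p functions on hydrogen) in a conductor-like polarizable continuum model of acetonitrile was 16.1 kcal/mol too high.

For the position of the transition state, the blind forecast that the transition state would be late does not hold: the two forming and breaking bonds have made 47% of their change in bond order at the transition state, on average: by that measure (under 40% early, over 60% late) it is central; where it lies on the way, in per cent of the stretch, is another measure. On the sequence of N6-C7 and C7-F2, the blind forecast that N6-C7 would change before C7-F2 along the path stays open: the calculation does not settle it. The forecast that the path would run in one stage holds: the path runs in one stage.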